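The reactant `COC(=O)C[C:9]1=[C:1](C)[CH2:2][S:6](=O)(=O)[CH2:5]1` is a ring of five atoms. Its sulfur, S6, carries two oxo groups and stands between two methylene carbons, C2 and C5. The other two ring atoms, C1 and C9, share the ring's carbon-carbon double bond. C1 bears a methyl group, and C9 bears a methylene group that leads on to a methyl ester. Each methylene carbon of the ring is therefore attached to one end of the alkene: C2 to C1 and C5 to C9. The reaction as drawn is `COC(=O)C[C:9]1=[C:1](C)[CH2:2][S:6](=O)(=O)[CH2:5]1>>COC(=O)C[C:9]([C:1](C)=[CH2:2])=[CH2:5].O=[S:6]=O`. Set side by side, the two sides show the sulfur leaving with both its oxygens, as sulfur dioxide, while the four ring carbons stay joined in an open chain. C2-S6 breaks, and C5-S6 breaks in the same step. C2-C1 rises to a double bond, C9-C5 rises to a double bond, and C1-C9 drops to a single bond. The organic product is the diene `[CH2:2]=[C:1](C)[C:9](=[CH2:5])CC(=O)OC`, in which C2 and C5 are terminal methylene groups. Its inner carbons, C1 and C9, still carry the methyl group and the ester side chain, and no bond to either substituent is among those that change. The second product is `O=[S:6]=O`. No structure was relaxed in a solvent: each number there rests on single points at the gas-phase geometries and is set against the gas phase; energies are electronic, at B3LYP-D3(BJ)/def2-SVP, the barrier counted from the minimum at the reactant end of the path; 0.5 kcal/mol or less counts as about the same. The calculation gives a barrier of 18.7 kcal/mol in the gas phase for this step. With the conductor-like model, acetonitrile raises the barrier by 1.6 kcal/mol; toluene raises it by 1.0 kcal/mol. With SMD, acetonitrile raises the barrier by 1.7 kcal/mol; toluene raises it by 1.1 kcal/mol. For each solvent the two continuum models, the conductor-like one and SMD, give barriers within 0.5 kcal/mol of each other. Charges are IAO charges. The labelled atoms are the ring atoms as drawn, C1, C2, C5, C9 and S6: at them C2-S6 and C5-S6 break, C2-C1 and C9-C5 rise to double bonds, and C1-C9 drops to a single bond. At the transition state the labelled atoms bear 0.63 e less charge, signs aside, than at the reactant end of the path. Take 100 steps computed alike whose labelled atoms bear over 0.10 e less charge, signs aside, at the transition state: acetonitrile in the conductor-like model lowers the barrier in 31 of them, leaves it about the same in 36 and raises it in 33; this step is among the 33 with the higher barrier; in SMD acetonitrile raises this step's barrier. With the geometries unchanged, a better level, ωB97M-V/def2-TZVP, gives this step a gas-phase barrier of 33.3 kcal/mol.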